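`C[C:9]1=[CH:5][CH2:8][S:3](=O)(=O)[CH2:4][CH:7]=[C:1]1C#N>>C/[C:9]([CH:5]=[CH2:8])=[C:1](\C#N)[CH:7]=[CH2:4].O=[S:3]=O`

`C[C:9]1=[CH:5][CH2:8][S:3](=O)(=O)[CH2:4][CH:7]=[C:1]1C>>C/[C:9]([CH:5]=[CH2:8])=[C:1](\C)[CH:7]=[CH2:4].O=[S:3]=O`

Each of the two reactions drawn here, read from left to right, is a cheletropic loss of sulfur dioxide from a 2,7-dihydrothiepine 1,1-dioxide to a hexa-1,3,5-triene whose middle double bond is cis along the chain.

The cyano member and the methyl member start from the same ring of seven atoms, six carbons and one sulfur that carries two oxygens. In the labelled drawings the ring runs S3, C8, C5, C9, C1, C7, C4 and back to S3, with double bonds at C5-C9 and C1-C7 and a methyl group on C9 in both members. Both reactions break the same two bonds, C8-S3 and C4-S3, and the drawing shows no bond forming. The six ring carbons stay joined and open into a chain: C8-C5, C9-C1 and C7-C4 each rises to a double bond, while C5-C9 and C1-C7 each drops to a single bond. The one group that differs stands on C1: a cyano group in the cyano member, a methyl group in the methyl member. C1 holds no bond to sulfur; it stands two bonds from C4 and three from C8, the carbon ends of the breaking bonds. C1 is, however, an end of both C1-C7 and C9-C1. Each reaction gives sulfur dioxide and a triene: C8, C5, C9, C1, C7 and C4 make up its chain, with C9-C1 as the middle double bond, the methyl group on C9 and the varied group on C1.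

The numbers compared are electronic energies in the gas phase; the zero of both barriers is the reactant at its lowest located minimum; one set of geometries, from B3LYP-D3(BJ)/def2-SVP, serves both levels; at 1.0 kcal/mol or less a gap counts as too close to call.

For the cyano member the barrier at B3LYP-D3(BJ)/def2-SVP is 21.3 kcal/mol, for the methyl member it is 23.0 kcal/mol: the two lie 1.7 kcal/mol apart, and the cyano member has the lower barrier.

At ωB97M-V/def2-TZVP the calculation gives 37.7 kcal/mol for the cyano member and 40.3 kcal/mol for the methyl member; the cyano member's is the lower by 2.6 kcal/mol.

From B3LYP-D3(BJ)/def2-SVP to ωB97M-V/def2-TZVP the cyano member's barrier moves by +16.4 kcal/mol and the methyl member's by +17.3 kcal/mol: the gap (the methyl member's barrier less the cyano member's) goes from +1.7 kcal/mol to +2.6 kcal/mol and so moves by 0.9 kcal/mol.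

Over 128 counted pairs, made of 92 reactions of this class, the same change of level moves a barrier by 17.0 kcal/mol in the median and a pair's gap by 0.4 kcal/mol, sizes without sign; eight of ten gaps move by 0.6 kcal/mol or less; 67 of the pairs have a gap that is called at B3LYP-D3(BJ)/def2-SVP: at ωB97M-V/def2-TZVP the order is kept in 59 of these, turned round in none and too close to call in 8; this pair is one of those counted.

If a further pair of this class is in question, carry the gap over from B3LYP-D3(BJ)/def2-SVP to ωB97M-V/def2-TZVP unchanged and allow 0.6 kcal/mol, which covers eight cases of ten; the barriers themselves move at least twice as far: 17.0 kcal/mol in the median against 0.4 kcal/mol; what is counted is what the change of level does to a pair's gap, not the error of either level.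

This pair's own move of the gap, 0.9 kcal/mol, lies beyond the 0.6 kcal/mol that covers eight cases of ten; the pair's order holds: the cyano member has the lower barrier at B3LYP-D3(BJ)/def2-SVP and at ωB97M-V/def2-TZVP.

How often such an estimate holds was counted on some computed cases of the class; for further cases it may hold less often.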